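The bonds to be made and broken are read from the drawn reaction, `C=C[C:1]#[N+:5][O-:2].CCS(=O)(=O)[C:4]#[N:9]>>C=C[c:1]1[n:5][o:2][c:4](S(=O)(=O)CC)[n:9]1`. As drawn, from left to right, this step is a 1,3-dipolar cycloaddition of a nitrile oxide to a nitrile. Two bonds have to be made: C1-N9 joins the carbon of the nitrile oxide to the nitrogen of the nitrile, and O2-C4 joins the oxygen of the nitrile oxide to the carbon of the nitrile. No bond breaks outright. The molecule on the left, `C=C[C:1]#[N+:5][O-:2]`, is drawn with C1 triply bonded to N5. N5 bears the formal positive charge and is singly bonded to O2, which bears the formal negative charge. C1 also carries a vinyl group, and the carbon-carbon double bond of that group is drawn unchanged on both sides of the arrow. The partner, `CCS(=O)(=O)[C:4]#[N:9]`, is drawn with C4 triply bonded to N9. C4 also carries an ethylsulfonyl group, attached through sulfur, and that sulfur bears two doubly bonded oxygens and an ethyl group. The bonds C1-N5 and N9-C4, triple bonds in the two reactants, are ring bonds in the product. At the saddle point the reacting atoms form a ring of five atoms. New in the product is a five-membered ring, drawn without formal charges, in which the two new bonds link the two molecules. C1 bears the vinyl group and C4 bears the ethylsulfonyl group, while N5, O2 and N9 bear no substituent. Both barriers are electronic energies in the gas phase, counted from the separated molecules, on geometries from B3LYP-D3(BJ)/def2-SVP. This step's barrier reads 3.6 kcal/mol at B3LYP-D3(BJ)/def2-SVP and 8.2 kcal/mol at ωB97M-V/def2-TZVP, a move by +4.6 kcal/mol. Among the 32 steps of its class computed alike the median move is +3.8 kcal/mol; between +3.2 kcal/mol and +4.5 kcal/mol lie eight of ten: this step lies over the upper end of that span. For a next step of this class computed alike: add the class's median to the barrier at B3LYP-D3(BJ)/def2-SVP and allow for 0.7 kcal/mol: in eight of ten or more of these steps the sum lay that near the barrier at ωB97M-V/def2-TZVP. For this step the sum did not come within the allowance: 7.4 kcal/mol, 0.8 kcal/mol from its barrier at ωB97M-V/def2-TZVP; without the median added the miss is 4.6 kcal/mol; this step is one of the 32 steps counted.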